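`C[Si:2](C)(C)[C@@H:3]1[CH:8]=[CH:5][CH:7]=[C:6]1c1ccco1>>C[Si:2](C)(C)[C@:6]1(c2ccco2)[CH:3]=[CH:8][CH:5]=[CH:7]1`

`C[Si:2](C)(C)[C@H:3]1[CH:8]=[CH:5][CH:7]=[C:6]1C(=O)C(F)(F)F>>C[Si:2](C)(C)[C@@:6]1(C(=O)C(F)(F)F)[CH:3]=[CH:8][CH:5]=[CH:7]1`

Read from left to right, both reactions drawn here are of one class: each is a [1,5]-sigmatropic shift of a silyl group around a cyclopentadiene ring.

Both reactions start from the same skeleton: a cyclopentadiene carrying a trimethylsilyl group on its saturated ring carbon. That carbon, C3, bears one hydrogen and is bonded to the silicon atom Si2. The ring runs C3, C8, C5, C7, C6 and back to C3, with double bonds drawn between C8 and C5 and between C7 and C6. The same bonds change in both reactions: Si2-C3 breaks and Si2-C6 forms. C3-C8 and C7-C5 each rise to a double bond, while C6-C7 and C5-C8 each drop to a single bond. The one group that is changed stands on C6, an atom that gains a bond, and C6 is a ring neighbour of C3, the atom that loses one. The 2-furyl member carries there a furan ring, joined to C6 through the ring carbon next to the furan oxygen. The trifluoroacetyl member carries a carbonyl group joined through its carbon, and that carbon also bears a trifluoromethyl group. Each product is again a cyclopentadiene. Its saturated ring carbon is now C6, which is bonded to Si2 and to the group of its member and has no hydrogen. C3 keeps its hydrogen and is now part of a ring double bond.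

Gaps of 1.0 kcal/mol or less are left uncalled; one set of geometries, from B3LYP-D3(BJ)/def2-SVP, serves both kinds of energy, and the harmonic frequencies come from there too; the numbers compared are barriers at B3LYP-D3(BJ)/def2-SVP in the gas phase; a barrier means, for both members, the height above the reactant at its lowest located minimum; a free energy here means 298.15 K and an ideal gas at 1 atm for every molecule. In electronic energy the calculation gives 17.4 kcal/mol for the 2-furyl member and 16.3 kcal/mol for the trifluoroacetyl member: the two lie 1.1 kcal/mol apart, and the trifluoroacetyl member has the lower barrier. The 2-furyl member's barrier stands at 18.6 kcal/mol and the trifluoroacetyl member's at 17.5 kcal/mol in free energy, a gap of 1.1 kcal/mol with the trifluoroacetyl member as the lower. Between electronic energy and free energy the two barriers move by +1.2 kcal/mol (the 2-furyl member) and +1.2 kcal/mol (the trifluoroacetyl member); the gap, the trifluoroacetyl member's barrier less the 2-furyl member's, stays at -1.1 kcal/mol: no move, to the tenth. Taking the counted pairs of the class together, 132 pairs of 107 reactions, the median size of a barrier's move is 0.5 kcal/mol, that of a gap's move 0.3 kcal/mol; 0.6 kcal/mol or less holds for eight of ten gaps; of the 98 pairs whose gap is called in electronic energy, the order is kept in free energy by 93, turned round by none and too close to call for 5; this pair is among those counted. Should a further pair of this class come up, the estimate of the gap in free energy is the gap in electronic energy, to within 0.6 kcal/mol in eight cases of ten; a single barrier moves further, though by less than twice as much: 0.5 kcal/mol in the median against 0.3 kcal/mol; none of these numbers says how accurate the harmonic treatment is. For this pair the gap's move is 0.0 kcal/mol: within the 0.6 kcal/mol of eight in ten; the order of the two holds, with the trifluoroacetyl member the lower in electronic energy as in free energy.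

How often such an estimate holds was counted on some computed cases of the class; for further cases it may hold less often.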